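Which carbon of the furan meets which carbon of the alkene, and how high is the saddle point for each way of doing it? Let us draw the two molecules. We have `Br[c:1]1o[cH:6][cH:8][cH:4]1`, a five-membered ring with bromine on C1 and a hydrogen on C6, both carbons next to the ring oxygen. Beside it stands `N#C[CH:9]=[CH2:7]`, where C9 carries the cyano group and C7 is the methylene end.

The fork is this. On the meta paths C1-C7 forms and C6-C9 forms, as in `Br[c:1]1o[cH:6][cH:8][cH:4]1.N#C[CH:9]=[CH2:7]>>N#C[C@H:9]1[C@@H:6]2O[C@@:1](Br)([CH:4]=[CH:8]2)[CH2:7]1`. On the ortho paths C1-C9 forms and C6-C7 forms, giving for instance `N#C[C@H:9]1[CH2:7][C@H:6]2[CH:8]=[CH:4][C@:1]1(Br)O2`. In every case C4-C8 rises to a double bond, while C1-C4, C8-C6 and the alkene bond of C7 and C9 each go to a single bond. Each pairing comes in an endo and an exo form, and we end up with four paths. At each transition state the reacting atoms form a ring of six atoms. What we want to know: how long are the two new bonds at each saddle point, how far have they come, and what barrier goes with each?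

Before any word on progress, a convention: the bond orders are of Wiberg's kind, in the IAO basis, at B3LYP-D3(BJ)/def2-SVP.

We start with endo meta. There, C1-C7 at the transition state of the endo meta path, 2.00 Å, is shorter than C6-C9, 2.29 Å. In bond-order terms, C1-C7 has covered 52% of the way to its product bond order at the transition state of the endo meta path, and C6-C9 has covered 36% of the way to its product bond order.

Next, endo ortho, where the methylene end goes to C6. Here C6-C7 at the transition state of the endo ortho path, 1.97 Å, is shorter than C1-C9, 2.32 Å. Again we ask about progress: C1-C9 has covered 33% of the way to its product bond order at the transition state of the endo ortho path, and C6-C7 has covered 54% of the way to its product bond order.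

The exo meta saddle point shows lengths of 1.99 Å for C1-C7 and 2.30 Å for C6-C9 at the transition state of the exo meta path. On the same scale, C1-C7 has covered 53% of the way to its product bond order, and C6-C9 has covered 36% of the way to its product bond order.

Then exo ortho, which has lengths of 2.42 Å for C1-C9 and 1.93 Å for C6-C7 at the transition state of the exo ortho path. For this one the calculation is explicit: at the transition state of the exo ortho path, C6-C7 is further along than C1-C9. Where along the reaction do these saddle points lie? On that, the transition state is central in all four paths.

Now the energies, and we fix the convention once: energies are given in electronic energy at ωB97M-V/def2-TZVP//B3LYP-D3(BJ)/def2-SVP in the gas phase, unless something else is named, and a barrier is counted from the separated molecules.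

Endo meta has a barrier of 18.0 kcal/mol in electronic energy above the separated molecules at ωB97M-V/def2-TZVP//B3LYP-D3(BJ)/def2-SVP in the gas phase on the endo meta path. Endo ortho comes to a barrier of 18.2 kcal/mol in electronic energy above the separated molecules at ωB97M-V/def2-TZVP//B3LYP-D3(BJ)/def2-SVP in the gas phase on the endo ortho path. What does changing endo to exo do within each pairing? Within the meta pair, the barrier in electronic energy above the separated molecules at ωB97M-V/def2-TZVP//B3LYP-D3(BJ)/def2-SVP in the gas phase on the endo meta path, 18.0 kcal/mol, is lower than that on the exo meta path, 19.2 kcal/mol. Within the ortho pair, the barrier in electronic energy above the separated molecules at ωB97M-V/def2-TZVP//B3LYP-D3(BJ)/def2-SVP in the gas phase on the exo ortho path, 20.1 kcal/mol, is higher than that on the endo ortho path, 18.2 kcal/mol. Across the four we find a range of 2.1 kcal/mol between the lowest and the highest value of the barrier in electronic energy above the separated molecules at ωB97M-V/def2-TZVP//B3LYP-D3(BJ)/def2-SVP in the gas phase in the series.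

What about the products? All four are bicyclic, with an oxygen bridge between C1 and C6. The computed reaction energies line up as follows, in rising order of the reaction energy in electronic energy between the separate, relaxed molecules of the two sides at ωB97M-V/def2-TZVP//B3LYP-D3(BJ)/def2-SVP in the gas phase: the endo meta path, -17.8 kcal/mol, and the endo ortho path, -17.3 kcal/mol, and the exo meta path, -16.8 kcal/mol, about the same; the exo ortho path, -15.5 kcal/mol.

That leaves the two endo paths side by side. In the calculation, the barrier in electronic energy above the separated molecules at ωB97M-V/def2-TZVP//B3LYP-D3(BJ)/def2-SVP in the gas phase of the endo meta path and that of the endo ortho path lie 0.2 kcal/mol apart, which counts as about the same. As for a verdict, the endo meta path and the endo ortho path lie too close to name a winner.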